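The step `CO[C:9]1=[CH:4][C:5](=O)[C@H:3]1CC#N>>CO/[C:9]([CH:4]=[C:5]=O)=[CH:3]\CC#N` breaks one bond, C5-C3, and forms none between atoms that stood apart. The reactant `CO[C:9]1=[CH:4][C:5](=O)[C@H:3]1CC#N` is a cyclobutenone, a four-membered carbon ring of C3, C4, C5 and C9. C5 is the ketone carbon, C9 carries the methoxy group, C4 carries one hydrogen, and C3 carries one hydrogen and the cyanomethyl group. C4 and C9 share the double bond of the ring, and C3 is its stereocentre. Cutting C5-C3 opens the ring and leaves a chain in which C3, C9, C4 and C5 stand in a row. The valences along that chain then have to be settled. C5 has lost a carbon neighbour, and C5-C4 rises to a double bond. C3 has lost a carbon neighbour too, and C9-C3 rises to a double bond. C4-C9 drops to a single bond. Two electron pairs are thus redistributed: the pair of C5-C3 and the pi pair of C4-C9 become the pi pairs of C5-C4 and C9-C3. C5 keeps its double bond to oxygen, so C4, C5 and that oxygen make up a ketene unit, and the product `CO/[C:9]([CH:4]=[C:5]=O)=[CH:3]\CC#N` is a vinylketene. The stereocentre at C3 is gone in the product, where C3 is a vinylic carbon. As drawn, the double bond C9-C3 has the methoxy group and the cyanomethyl group on the same side. The cyano group takes no part, for none of its bonds changes. How high is the barrier of this ring opening? Each number in a solvent rests on single points at the gas-phase geometries, in electronic energy at B3LYP-D3(BJ)/def2-SVP, and is set against the gas phase; the barrier is counted from the minimum at the reactant end of the path; up to 0.5 kcal/mol counts as about the same. The calculation gives this ring opening a barrier of 23.1 kcal/mol in the gas phase. Both ends of the path carry the methoxy group on C9 and the cyanomethyl group on C3. In acetonitrile the conductor-like model raises the barrier by 1.8 kcal/mol and SMD raises it by 2.3 kcal/mol. In toluene the conductor-like model raises the barrier by 1.0 kcal/mol and SMD raises it by 1.4 kcal/mol. In the conductor-like model the barrier comes out 0.8 kcal/mol higher in acetonitrile than in toluene. Charges are IAO charges. The labelled atoms are C3, C4, C5 and C9, the carbons of the drawn ring, and at them C5-C3 breaks, C5-C4 and C9-C3 rise to double bonds, and C4-C9 drops to a single bond. Signs aside, the labelled atoms bear 0.22 e more charge at the transition state than at the reactant end of the path. Take 100 steps computed alike whose labelled atoms bear over 0.10 e more charge, signs aside, at the transition state: acetonitrile in the conductor-like model lowers the barrier in 64 of them, leaves it about the same in 20 and raises it in 16; this step is among the 16 with the higher barrier; in SMD acetonitrile raises this step's barrier.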